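In `CC(C)(C)[C:6](/[CH:7]=[N:1]/C)=[CH:2]/[O:8][C:9](C)=O>>CC(C)(C)/[C:6](=[CH:7]/[N:1](C)[C:9](C)=O)[CH:2]=[O:8]`, N1-C9 forms. In the same step, O8-C9 breaks. As drawn, from left to right, this step is a 1,5-shift of an acyl group from oxygen to nitrogen. The reactant is an open chain with no ring. C6 carries a tert-butyl group and is bonded to two other carbons, C2 and C7. A double bond joins C6 to C2, and C2 bears one hydrogen and the oxygen O8. O8 is bonded in turn to the carbonyl carbon C9, which carries a methyl group and its own carbonyl oxygen; this portion of the molecule is an enol acetate. On the other side of C6, C7 bears one hydrogen and is joined by a double bond to N1, and N1 carries a methyl group; this portion is an imine. The atoms O8, C2, C6, C7 and N1 make up a chain of five atoms, with the acetyl group on the oxygen at one end and the nitrogen at the other end free of any acyl group. The acetyl group keeps its methyl group and its carbonyl oxygen in the step. Along the chain, N1-C7 drops to a single bond and C6-C2 drops to a single bond, while C7-C6 rises to a double bond and C2-O8 rises to a double bond. The product is an enamide that also holds an aldehyde: N1 now bears the acetyl group beside its methyl group, and C2, still with its hydrogen, is an aldehyde carbon with O8 as its carbonyl oxygen. Barriers from the reactant at its lowest located minimum, in electronic energy, in the gas phase, on geometries optimised at B3LYP-D3(BJ)/def2-SVP. At M06-2X/def2-TZVP this step's barrier is 15.8 kcal/mol, at ωB97M-V/def2-TZVP 15.1 kcal/mol: a move by -0.7 kcal/mol. The 96 steps of its class computed alike show -0.8 kcal/mol in the median for that change, eight of ten between -1.8 kcal/mol and -0.5 kcal/mol: this step lies inside that span. For a next step of this class computed alike: add the class's median to the barrier at M06-2X/def2-TZVP and allow for 1.0 kcal/mol: in eight of ten or more of these steps the sum lay that near the barrier at ωB97M-V/def2-TZVP. On this step itself 15.8 kcal/mol with the median added gives 15.0 kcal/mol, 0.1 kcal/mol from the 15.1 kcal/mol at ωB97M-V/def2-TZVP: within that allowance; without the median added the miss is 0.7 kcal/mol; this step is itself among the 96 steps counted.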